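The bonds to look for in `CC(C)[N:8]=[N+:7]=[N-:3].C/[CH:9]=[CH:1]/OC(F)(F)F>>CC(C)[N:8]1[N:7]=[N:3][C@@H:1](OC(F)(F)F)[C@@H:9]1C` are N8-C9 and N3-C1, and both of them form. Where exactly? N8 is the nitrogen that carries the isopropyl group, and it joins C9, the carbon with the methyl group. N3 is the terminal nitrogen at the other end of the chain, and it joins C1, the carbon with the oxygen that bears the trifluoromethyl group. Does anything else change in the drawing? Yes: C9-C1 drops to a single bond, and N8-N7 drops to a single bond. Walk round the product and you count a ring of five atoms: N8, N7, N3, C1 and C9.

As drawn, from left to right, this step is a 1,3-dipolar cycloaddition of an azide to an alkene.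

Now to the saddle point, where the reacting atoms form a ring of five atoms. The saddle point and the minima on both sides were optimised at B3LYP-D3(BJ)/def2-SVP, and every other level you meet today is a single point on those geometries. Two questions stay open. How high is the barrier, and how far does its number differ from one level to the next?

Settle the convention now: unless something else is named, barriers are counted from the separated molecules and given in electronic energy, in the gas phase, at B3LYP-D3(BJ)/def2-SVP. So how high? The calculation gives a 16.0 kcal/mol barrier above the separated molecules, in electronic energy at B3LYP-D3(BJ)/def2-SVP in the gas phase. And the overall step? For that you have a reaction energy of -28.3 kcal/mol between the separate, relaxed molecules of the two sides, in electronic energy at B3LYP-D3(BJ)/def2-SVP in the gas phase.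

Next comes B3LYP/def2-SVP, which leaves the dispersion term out. What do you get there? You get a 25.0 kcal/mol barrier above the separated molecules, in electronic energy at B3LYP/def2-SVP//B3LYP-D3(BJ)/def2-SVP in the gas phase. For the overall step you find a reaction energy of -21.0 kcal/mol between the separate, relaxed molecules of the two sides, in electronic energy at B3LYP/def2-SVP//B3LYP-D3(BJ)/def2-SVP in the gas phase. What does the dispersion term do to the barrier? At B3LYP-D3(BJ)/def2-SVP, in electronic energy, the D3(BJ) dispersion term lowers the barrier, counted from the separated molecules, by 9.0 kcal/mol.

The third level is ωB97X-D/def2-SVP. How high is the saddle point there? On those same geometries you get a 20.4 kcal/mol barrier above the separated molecules, in electronic energy at ωB97X-D/def2-SVP//B3LYP-D3(BJ)/def2-SVP in the gas phase. And the overall step? Here you have a reaction energy of -35.4 kcal/mol between the separate, relaxed molecules of the two sides, in electronic energy at ωB97X-D/def2-SVP//B3LYP-D3(BJ)/def2-SVP in the gas phase. How far does that barrier lie from the one at the level of the geometries? Going from B3LYP-D3(BJ)/def2-SVP to ωB97X-D/def2-SVP//B3LYP-D3(BJ)/def2-SVP, in electronic energy in the gas phase, raises the barrier, counted from the separated molecules, by 4.4 kcal/mol.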